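Where on its path does the saddle point of this step lie, and how does that stand among steps of its kind: `C=CC[N+:4](=[CH2:5])[O-:8].O=C(C(F)(F)F)[CH:7]=[CH2:9]>>C=CC[N:4]1[CH2:5][CH2:9][C@H:7](C(=O)C(F)(F)F)[O:8]1`?

Start with the bonds. Two have to be made: C5-C9 forms between the methylene carbon of the nitrone and the terminal carbon of the alkene, and O8-C7 forms between the nitrone oxygen and the inner carbon of the alkene. Two double bonds have to give way as well, with neither pair of atoms coming apart: C5-N4 drops to a single bond, and C9-C7 drops to a single bond. N4-O8 is drawn as a single bond on both sides of the arrow. On the left, N4 carries a positive and O8 a negative formal charge; on the right, both are neutral.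

As drawn, from left to right, this step is a 1,3-dipolar cycloaddition of a nitrone to an alkene.

Now look at what sits on these atoms. In the nitrone `C=CC[N+:4](=[CH2:5])[O-:8]`, C5 is a bare methylene end with two hydrogens. N4 carries an allyl group, whose own carbon-carbon double bond stands unchanged on the product side and takes no part in the bond changes. O8 carries nothing beyond its bond to N4.

In the alkene `O=C(C(F)(F)F)[CH:7]=[CH2:9]`, the two ends differ. C9 is a terminal methylene with two hydrogens and no substituent. C7 has one hydrogen and bears a ketone carbonyl directly, and the carbonyl carbon in turn bears a trifluoromethyl group. The reacting carbon C7 therefore stands right next to the carbonyl group, while C9 is one atom further from it.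

The product `C=CC[N:4]1[CH2:5][CH2:9][C@H:7](C(=O)C(F)(F)F)[O:8]1` contains a ring of five atoms, running N4, C5, C9, C7, O8 and back to N4. It has two neighbouring heteroatoms, N4 and O8. The allyl group stays on N4, and C7 is now a stereocentre bearing the trifluoroacetyl group, with O8 as its ring neighbour. C5 and C9 are both ring methylenes.

At the saddle point, the reacting atoms N4, C5, C9, C7 and O8 form a ring of five atoms, and the transition state is exo, with the ketone carbonyl s-cis to the reacting C9-C7 double bond.

At B3LYP-D3(BJ)/def2-SVP in the gas phase: electronic energies, counted from the complex of the two partners; a bond's progress is the share made of its change in Wiberg bond order between the path's two ends.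

The barrier comes to 10.1 kcal/mol, the reaction energy to -16.1 kcal/mol.

The saddle point in numbers: C5-C9 2.02 Å (bond order 0.48) and O8-C7 2.38 Å (bond order 0.22).

On the mean the two forming bonds have come 36% of their way at the saddle point; the 415 steps of its class computed alike show a median of 39%, eight of ten between 30% and 42%: this step lies inside that span.

Of these steps the half with a reaction energy of -20.9 kcal/mol or under has its saddle points at a median of 37%, the other half at 41%: in this class the bonds have come less far at the saddle points of the more downhill steps; this step is of the less downhill half.

Three classes computed alike, in the order of their median reaction energies, each with that median and with the median of how far the bonds have come at its saddle points: 205 steps of the kind a 1,3-dipolar cycloaddition of a nitrile sulfide to an alkyne: -75.4 kcal/mol, 18%; this step's own class, 415 steps: -20.9 kcal/mol, 39%; 408 steps of the kind a cheletropic loss of sulfur dioxide from a 3-sulfolene to a diene: +1.1 kcal/mol, 54%. At the more reliable ωB97M-V/def2-TZVP the median reaction energy for the 1,3-dipolar cycloaddition of a nitrile sulfide to an alkyne would be about -83 kcal/mol in place of -75.4 kcal/mol. At ωB97M-V/def2-TZVP the median reaction energy for the cheletropic loss of sulfur dioxide from a 3-sulfolene to a diene would be about +14 kcal/mol in place of +1.1 kcal/mol.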